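What exactly is "the barrier" of this step, when one saddle point can be quoted as several numbers? Take the bonds that have to be made in `CC[N:6]=[N+:2]=[N-:9].CC(C)N(C)[C:1]#[N:7]>>CC[n:6]1[n:2][n:9][n:7][c:1]1N(C)C(C)C`: N6-C1 forms and N9-N7 forms. No bond breaks as drawn; the chain N6-N2-N9 and the triple bond C1-N7 end up inside the product's ring of five atoms. The step drawn here, read from left to right, is a 1,3-dipolar cycloaddition of an organic azide to a cyano group.

So two questions lie open. How high is the climb to the saddle point, and does its height stay one number when the kind of energy or the level of theory changes? We need a common ground for the answer: energies are given in electronic energy at ωB97M-V/def2-TZVP//B3LYP-D3(BJ)/def2-SVP in the gas phase and a barrier is counted from the separated molecules, unless something else is named. On that ground the calculation finds a barrier of 24.9 kcal/mol in electronic energy above the separated molecules at ωB97M-V/def2-TZVP//B3LYP-D3(BJ)/def2-SVP in the gas phase.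

Now go through the kinds of energy, one at a time. Zero-point energy comes next, and the step shows a barrier of 25.9 kcal/mol in electronic energy with zero-point energy above the separated molecules at ωB97M-V/def2-TZVP//B3LYP-D3(BJ)/def2-SVP in the gas phase. Enthalpy is the following kind, with a barrier of 25.3 kcal/mol in enthalpy above the separated molecules at ωB97M-V/def2-TZVP//B3LYP-D3(BJ)/def2-SVP in the gas phase. The same two swaps can also be read at the level of the geometry: the barrier, counted from the separated molecules, moves by 1.0 kcal/mol when electronic energy with zero-point energy takes the place of electronic energy at B3LYP-D3(BJ)/def2-SVP in the gas phase: the two values count as about the same, and the barrier, counted from the separated molecules, moves by 0.4 kcal/mol when enthalpy takes the place of electronic energy at B3LYP-D3(BJ)/def2-SVP in the gas phase: the two values count as about the same.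

Free energy is the next kind, and the harmonic treatment brings a barrier of 38.8 kcal/mol in free energy (harmonic, 1 atm) above the separated molecules at ωB97M-V/def2-TZVP//B3LYP-D3(BJ)/def2-SVP in the gas phase. At the level of the geometry, the barrier, counted from the separated molecules, rises by 13.9 kcal/mol when free energy (harmonic, 1 atm) takes the place of electronic energy at B3LYP-D3(BJ)/def2-SVP in the gas phase. The treatment of low modes after Grimme gives each vibration an entropy between that of a harmonic oscillator and that of a free rotor, closer to the rotor the softer the vibration, while zero-point energy and enthalpy stay harmonic. With that treatment the step shows a barrier of 39.5 kcal/mol in free energy (low modes after Grimme, 1 atm) above the separated molecules at ωB97M-V/def2-TZVP//B3LYP-D3(BJ)/def2-SVP in the gas phase. A change of standard state brings a barrier of 37.0 kcal/mol in free energy (harmonic, 1 M) above the separated molecules at ωB97M-V/def2-TZVP//B3LYP-D3(BJ)/def2-SVP in the gas phase, and beside it stands a barrier of 37.6 kcal/mol in free energy (low modes after Grimme, 1 M) above the separated molecules at ωB97M-V/def2-TZVP//B3LYP-D3(BJ)/def2-SVP in the gas phase.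

Next, keep the structures as they are and change only the level of theory. Side by side, on the geometries optimised at B3LYP-D3(BJ)/def2-SVP, the saddle point's and those of the minima on both sides, the barrier in electronic energy above the separated molecules in the gas phase comes to 20.2 kcal/mol at B3LYP-D3(BJ)/def2-SVP, 26.8 kcal/mol at B3LYP/6-31G(d), 19.5 kcal/mol at B3LYP-D3(BJ)/6-31G(d), 19.6 kcal/mol at PBE0-D3(BJ)/def2-SVP and 24.9 kcal/mol at ωB97M-V/def2-TZVP. Each of these can be set against the level of the geometry. For the first of them, going from B3LYP-D3(BJ)/def2-SVP to B3LYP/6-31G(d)//B3LYP-D3(BJ)/def2-SVP, in electronic energy in the gas phase, raises the barrier, counted from the separated molecules, by 6.6 kcal/mol. For the second, going from B3LYP-D3(BJ)/def2-SVP to B3LYP-D3(BJ)/6-31G(d)//B3LYP-D3(BJ)/def2-SVP, in electronic energy in the gas phase, moves the barrier, counted from the separated molecules, by 0.7 kcal/mol: the two values count as about the same. For the third, going from B3LYP-D3(BJ)/def2-SVP to PBE0-D3(BJ)/def2-SVP//B3LYP-D3(BJ)/def2-SVP, in electronic energy in the gas phase, moves the barrier, counted from the separated molecules, by 0.6 kcal/mol: the two values count as about the same.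

That leaves the place where the step leads. The step closes with a -29.6 kcal/mol reaction energy in electronic energy between the minima at the two ends of the path at ωB97M-V/def2-TZVP//B3LYP-D3(BJ)/def2-SVP in the gas phase. The path also shows a -26.4 kcal/mol reaction energy in electronic energy between the minima at the two ends of the path at B3LYP-D3(BJ)/def2-SVP in the gas phase.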